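`C/[N:1]=[CH:2]/[CH:9]=[C:8](/c1cccc(C#N)c1)[O:6][C:3](C)=O`

The bond that has to form is N1-C3, and the bond that has to break is O6-C3: `C/[N:1]=[CH:2]/[CH:9]=[C:8](/c1cccc(C#N)c1)[O:6][C:3](C)=O>>C[N:1](/[CH:2]=[CH:9]\[C:8](c1cccc(C#N)c1)=[O:6])[C:3](C)=O`. The step drawn here, read from left to right, is a 1,5-shift of an acyl group from oxygen to nitrogen.

What is the reactant? It is an open chain with no formal charge. N1 carries a methyl group and a double bond to C2. C2 carries one hydrogen and a single bond to C9. C9 carries one hydrogen and a double bond to C8. The methyl group on N1 is drawn trans to C9 across the N1-C2 double bond.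

What sits at the far end of that chain? C8 carries a phenyl ring and O6. The ring bears a cyano group meta to C8, outside the atoms whose bonds change. O6 links C8 to C3, the carbonyl carbon of the acetyl group, and C3 carries a methyl group and a double-bonded oxygen. Across the C9-C8 double bond, O6 is drawn cis to C2.

Which other bonds change? The acetyl group changes partner from O6 to N1, and the four bonds of the chain between these two atoms change as well. N1-C2 drops to a single bond, C2-C9 rises to a double bond, C9-C8 drops to a single bond, and C8-O6 rises to a double bond.

What is new in the product? N1 is now an amide nitrogen, bearing the acetyl group, its methyl group and C2. O6 is now a ketone oxygen on C8. The new C2-C9 double bond is drawn with N1 and C8 cis. Reactant and product are isomers.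

On geometries from B3LYP-D3(BJ)/def2-SVP throughout: electronic energies in the gas phase, with barriers from the reactant at its lowest located minimum. Between B3LYP-D3(BJ)/def2-SVP and ωB97M-V/def2-TZVP this step's barrier moves by +3.1 kcal/mol: from 7.4 kcal/mol to 10.5 kcal/mol. That move has a median of +2.3 kcal/mol in its class (64 steps computed alike) and runs from +1.1 kcal/mol to +3.1 kcal/mol in eight of ten: this step lies at the upper edge of that span. For a next step of this class computed alike: add the class's median to the barrier at B3LYP-D3(BJ)/def2-SVP and allow for 1.2 kcal/mol: so near the sum came to the barrier at ωB97M-V/def2-TZVP in eight of ten or more of these steps. For this step too the sum came within the allowance: 9.7 kcal/mol, 0.8 kcal/mol from its barrier at ωB97M-V/def2-TZVP.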